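Start with the drawn structures. The dipole `N#C[C:6]#[N+:3][O-:9]` carries a cyano group on C6, and C6 is linked through N3 to the terminal oxygen O9. The alkene `CO[C:2]1=[CH:4]CCC1=O` is a five-membered ring in which C2 bears a methoxy group and sits next to the ring ketone, while C4 bears a hydrogen and a ring methylene. C6-C4 forms and O9-C2 forms, giving `CO[C@@:2]12C(=O)CC[C@@H:4]1[C:6](C#N)=[N:3][O:9]2`, where a new ring of five atoms shares the C4-C2 edge with the cyclopentanone.

How high is the climb? The forecaster reasoned that a linear dipole needs only some bending and that the cyano group would narrow the frontier orbital gap. It thought that C2 turning quaternary, with the ketone alongside, should add some cost over the simplest alkene case. For the reaction energy the forecaster argued that trading pi bonds for two strong sigma bonds should release a lot of energy, and it expected the fused product and the lost conjugation of the enol ether with the ketone to trim that gain.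

A convention is needed before any energy: barriers are counted from the separated molecules; unless something else is named they are given in electronic energy, in the gas phase, at ωB97M-V/def2-TZVP//B3LYP-D3(BJ)/def2-SVP. In that convention the saddle point stands at a barrier of 11.1 kcal/mol in electronic energy above the separated molecules at ωB97M-V/def2-TZVP//B3LYP-D3(BJ)/def2-SVP in the gas phase. On the height of the climb, the blind forecast of 11.0 kcal/mol for the barrier in electronic energy above the separated molecules at ωB97M-V/def2-TZVP//B3LYP-D3(BJ)/def2-SVP in the gas phase came out 0.1 kcal/mol too low, which counts as a hit. The blind forecast of -42.0 kcal/mol for the reaction energy in electronic energy between the separate, relaxed molecules of the two sides at ωB97M-V/def2-TZVP//B3LYP-D3(BJ)/def2-SVP in the gas phase came out 6.9 kcal/mol too high.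

Now the kind of energy. With the vibrational ground level counted in, going from electronic energy to electronic energy with zero-point energy at B3LYP-D3(BJ)/def2-SVP in the gas phase moves the barrier, counted from the separated molecules, by 0.0 kcal/mol, which counts as about the same. The enthalpy of activation is the difference in heat content between the saddle point and the starting point, thermal energy included. For this step, going from electronic energy to enthalpy at B3LYP-D3(BJ)/def2-SVP in the gas phase moves the barrier, counted from the separated molecules, by 0.3 kcal/mol, which counts as about the same. Free energy is another matter, and the calculation finds a barrier of 22.2 kcal/mol in free energy (harmonic, 1 atm) above the separated molecules at ωB97M-V/def2-TZVP//B3LYP-D3(BJ)/def2-SVP in the gas phase. Treating the low modes differently leads to a barrier of 22.8 kcal/mol in free energy (low modes after Grimme, 1 atm) above the separated molecules at ωB97M-V/def2-TZVP//B3LYP-D3(BJ)/def2-SVP in the gas phase. Changing the standard state as well leaves a barrier of 20.9 kcal/mol in free energy (low modes after Grimme, 1 M) above the separated molecules at ωB97M-V/def2-TZVP//B3LYP-D3(BJ)/def2-SVP in the gas phase.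

Then the starting point of the count. The two partners form a complex on their way in, and from there the same saddle point means a barrier of 16.0 kcal/mol in electronic energy above the complex of the two partners at ωB97M-V/def2-TZVP//B3LYP-D3(BJ)/def2-SVP in the gas phase. In free energy the computed value is a barrier of 16.7 kcal/mol in free energy (low modes after Grimme, 1 atm) above the complex of the two partners at ωB97M-V/def2-TZVP//B3LYP-D3(BJ)/def2-SVP in the gas phase. At the level of the geometries, counted from the complex of the two partners the barrier in electronic energy at B3LYP-D3(BJ)/def2-SVP in the gas phase is 7.9 kcal/mol higher than counted from the separated molecules. Keep basis-set superposition in mind: with a double-zeta basis, partners that sit close use each other's basis functions, so the complex and the saddle point both come out a few kcal/mol too low relative to the separated molecules.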